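`[CH2:2]=[CH:8][O-:10].CO[C:9]1=[CH:4]CCC[C:1]1=[O:5]`

Notes on the addition step. C2 is a plain methylene end, doubly bonded to C8, and C8 carries O10, the atom with the formal negative charge. The other partner is a ring enone. C4 is a ring carbon with one hydrogen, doubly bonded to C9. C9 carries the methoxy group and is also bonded to C1, the ketone carbon, whose oxygen is O5. The ring has six members. Drawn out, the step is `[CH2:2]=[CH:8][O-:10].CO[C:9]1=[CH:4]CCC[C:1]1=[O:5]>>CO[C:9]1=[C:1]([O-:5])CCC[C@H:4]1[CH2:2][CH:8]=[O:10]`.

C2-C4 forms. C2-C8 drops to a single bond, and C8-O10 rises to a double bond. In the ring, C4-C9 drops to a single bond, C9-C1 rises to a double bond, and C1-O5 drops to a single bond. As drawn, the negative charge moves from O10 to O5. As drawn, from left to right, this step is a Michael addition of an enolate or phenolate through carbon.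

From the structures one would expect the terminal carbon of so small an enolate to be a reactive nucleophile. The forecaster reasoned that the methoxy lone pair would push density toward C4 and make it a poorer electrophile. It thought the same group would slightly destabilise the new anion. It expected both effects to raise the barrier a little and to make the reaction somewhat less favourable. The forecaster argued that moving the charge into a larger enolate should help, and it reasoned that trading a pi bond for a new carbon-carbon single bond should keep the step clearly exothermic.

Now the height of the climb. Energies are given in electronic energy at ωB97M-V/def2-TZVP//B3LYP-D3(BJ)/ma-def2-SVP (with p functions on hydrogen) in a conductor-like polarizable continuum model of dimethyl sulfoxide, unless something else is named, and a barrier is counted from the separated molecules; the geometries were optimised in that medium too. The calculation finds a barrier in electronic energy above the separated molecules at ωB97M-V/def2-TZVP//B3LYP-D3(BJ)/ma-def2-SVP (with p functions on hydrogen) in a conductor-like polarizable continuum model of dimethyl sulfoxide that comes to 11.6 kcal/mol. The blind forecast of 12.0 kcal/mol for the barrier in electronic energy above the separated molecules at ωB97M-V/def2-TZVP//B3LYP-D3(BJ)/ma-def2-SVP (with p functions on hydrogen) in a conductor-like polarizable continuum model of dimethyl sulfoxide was 0.4 kcal/mol too high, which counts as a hit.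

That is one saddle point, and it can be quoted in several kinds of energy. Zero-point energy is the vibrational energy a molecule keeps even in its lowest vibrational state, which a bare electronic energy leaves out. Including it, the step has a barrier in electronic energy with zero-point energy above the separated molecules at ωB97M-V/def2-TZVP//B3LYP-D3(BJ)/ma-def2-SVP (with p functions on hydrogen) in a conductor-like polarizable continuum model of dimethyl sulfoxide that comes to 12.7 kcal/mol. Enthalpy brings a barrier in enthalpy above the separated molecules at ωB97M-V/def2-TZVP//B3LYP-D3(BJ)/ma-def2-SVP (with p functions on hydrogen) in a conductor-like polarizable continuum model of dimethyl sulfoxide that comes to 12.4 kcal/mol. Free energy brings a barrier in free energy (harmonic, 1 atm) above the separated molecules at ωB97M-V/def2-TZVP//B3LYP-D3(BJ)/ma-def2-SVP (with p functions on hydrogen) in a conductor-like polarizable continuum model of dimethyl sulfoxide that comes to 24.2 kcal/mol. Changing the treatment of the low modes gives a barrier in free energy (low modes after Grimme, 1 atm) above the separated molecules at ωB97M-V/def2-TZVP//B3LYP-D3(BJ)/ma-def2-SVP (with p functions on hydrogen) in a conductor-like polarizable continuum model of dimethyl sulfoxide that comes to 24.8 kcal/mol. Changing the standard state gives a barrier in free energy (harmonic, 1 M) above the separated molecules at ωB97M-V/def2-TZVP//B3LYP-D3(BJ)/ma-def2-SVP (with p functions on hydrogen) in a conductor-like polarizable continuum model of dimethyl sulfoxide that comes to 22.3 kcal/mol and, with the low modes treated the second way, a barrier in free energy (low modes after Grimme, 1 M) above the separated molecules at ωB97M-V/def2-TZVP//B3LYP-D3(BJ)/ma-def2-SVP (with p functions on hydrogen) in a conductor-like polarizable continuum model of dimethyl sulfoxide that comes to 22.9 kcal/mol.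

What do other levels make of the same structures? On the geometries optimised at B3LYP-D3(BJ)/ma-def2-SVP (with p functions on hydrogen), the saddle point's and those of the minima on both sides, the barrier in electronic energy above the separated molecules in a conductor-like polarizable continuum model of dimethyl sulfoxide comes to 6.2 kcal/mol at B3LYP-D3(BJ)/ma-def2-SVP (with p functions on hydrogen), 7.0 kcal/mol at B3LYP-D3(BJ)/def2-TZVP, 6.5 kcal/mol at PBE0-D3(BJ)/def2-TZVP, 11.7 kcal/mol at ωB97X-D/def2-TZVP and 11.6 kcal/mol at ωB97M-V/def2-TZVP.

Where does the step lead? The geometry's own level has a reaction energy of -9.9 kcal/mol in electronic energy between the minima at the two ends of the path at B3LYP-D3(BJ)/ma-def2-SVP (with p functions on hydrogen) in a conductor-like polarizable continuum model of dimethyl sulfoxide. The path's two ends show a reaction energy of -11.5 kcal/mol in electronic energy between the minima at the two ends of the path at ωB97M-V/def2-TZVP//B3LYP-D3(BJ)/ma-def2-SVP (with p functions on hydrogen) in a conductor-like polarizable continuum model of dimethyl sulfoxide. The separated molecules show a reaction energy of -11.9 kcal/mol in electronic energy between the separate, relaxed molecules of the two sides at ωB97M-V/def2-TZVP//B3LYP-D3(BJ)/ma-def2-SVP (with p functions on hydrogen) in a conductor-like polarizable continuum model of dimethyl sulfoxide. The blind forecast of -9.0 kcal/mol for the reaction energy in electronic energy between the separate, relaxed molecules of the two sides at ωB97M-V/def2-TZVP//B3LYP-D3(BJ)/ma-def2-SVP (with p functions on hydrogen) in a conductor-like polarizable continuum model of dimethyl sulfoxide was 2.9 kcal/mol too high.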